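Start at the reactant end of the path, before any bond has started to change. The step as drawn, with labels on the reacting atoms: `N#Cc1ccc(-c2ccc(-[c:2]3[n:9][s:1][c:3](=O)[o:4]3)o2)cc1>>N#Cc1ccc(-c2ccc([C:2]#[N+:9][S-:1])o2)cc1.O=[C:3]=[O:4]`. The plain structures are `N#Cc1ccc(-c2ccc(-c3nsc(=O)o3)o2)cc1` on the left, then `N#Cc1ccc(-c2ccc(C#[N+][S-])o2)cc1` and `O=C=O` on the right.

As drawn, from left to right, this step is a loss of carbon dioxide from a 1,3,4-oxathiazol-2-one to a nitrile sulfide.

Notes for later, reading the reactant from one end to the other. A cyano group sits on a benzene ring. Para to it, the benzene ring carries a furan ring, joined through a carbon next to the furan oxygen. The other carbon next to that oxygen carries the five-membered ring that reacts. Going round this ring, the atoms are C2, N9, S1, C3 and O4, and O4 is bonded back to C2.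

Now atom by atom. C2 has three neighbours: N9, O4 and the furan carbon, so the furan ring is the one group sitting directly on a reacting atom. N9 has two neighbours, C2 and S1, and carries no group of its own. S1 has two as well, N9 and C3. C3 is bonded to S1 and O4 and also carries a carbonyl oxygen outside the ring, an atom with no label. O4 sits between C2 and C3. None of the five ring atoms bears a hydrogen.

What has to happen follows from the two drawings. Two bonds break: C2-O4 and S1-C3. These two cuts part the ring into two fragments. One fragment is C3 with O4 and the carbonyl oxygen, and C3-O4 rises to a double bond, so C3 ends up with two double bonds to oxygen: carbon dioxide. The other fragment is C2, N9 and S1, still on the furan ring. C2-N9 is drawn double in the ring and triple in the product. N9 and S1 stay joined, now with a formal plus on N9 and a formal minus on S1, whereas the reactant is drawn with no formal charges. The cyano group, the benzene ring and the furan ring are drawn the same on both sides. One molecule goes in and two come out.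

Energies are electronic, at B3LYP-D3(BJ)/def2-SVP in the gas phase, counted from the minimum at the reactant end of the path; how far a bond has come means the share made of its change in Wiberg bond order between the path's two ends. This step's barrier is 35.6 kcal/mol and its reaction energy +7.7 kcal/mol. At the saddle point C2-O4 measures 2.02 Å (bond order 0.28) and S1-C3 measures 2.23 Å (bond order 0.50). There the two breaking bonds have come 62% of their way on the mean; in its class, 44 steps computed alike, the median is 62% and eight of ten lie between 61% and 63%: this step lies at that median. Cut in two at their median reaction energy, +8.6 kcal/mol, these steps stand so: the less uphill half has its saddle points at a median of 62%, the other half at 62%: within a point of each other: in this class the two halves do not part; this step is of the less uphill half. Beside two other classes computed alike, from the most downhill on, each with its median reaction energy and the median of how far the bonds have come at its saddle points: a 1,3-dipolar cycloaddition of a nitrile oxide to an alkyne, 118 steps: -76.2 kcal/mol, 18%; a hetero-Diels-Alder reaction of a heterodiene with an alkene, 165 steps: -29.0 kcal/mol, 35%; this step's class, 44 steps: +8.6 kcal/mol, 62%. Of every 100 steps of this step's class 100 have the bond in C2-O4's place further along at the saddle point, 0 the one in S1-C3's place, and in 0 the two are level or no call can be made; in this step C2-O4 is the further along. On a next step of this step's class allow for one point to either side of the class's median: eight of ten or more of its steps lie within that. With the geometries unchanged, a better level, ωB97M-V/def2-TZVP, gives this step a barrier of 44.2 kcal/mol and a reaction energy of +18.2 kcal/mol. At ωB97M-V/def2-TZVP the median reaction energy for this step's class would be about +18 kcal/mol in place of +8.6 kcal/mol.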